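I start with what is drawn: `COc1ccc([C:2]2=[C:3](C#N)[C:10](=[O:9])[C:8](=[O:7])[O:1]2)cc1>>COc1ccc([C:2]([C:3](C#N)=[C:10]=[O:9])=[O:1])cc1.[C-:8]#[O+:7]`. The reactant `COc1ccc([C:2]2=[C:3](C#N)[C:10](=[O:9])[C:8](=[O:7])[O:1]2)cc1` is a five-membered ring. C2 carries the aryl group and O1. C3 carries the cyano group. C10 is a ketone carbon with O9. C8 sits between O1 and C10 and holds O7. I read off the bonds now. O1-C8 breaks and C8-C10 breaks. C8 leaves with O7 as carbon monoxide. O7-C8 rises to a triple bond, O1-C2 rises to a double bond, C3-C2 drops to a single bond, and C10-C3 rises to a double bond. That gives the ketone and ketene of `COc1ccc(C(=O)C(=C=O)C#N)cc1`.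

Now the one change. The partner is `N#C[C:3]1=[C:2](c2ccc(Br)cc2)[O:1][C:8](=[O:7])[C:10]1=[O:9]`. The para position of the aryl ring holds a methoxy group in the 4-methoxyphenyl member and a bromine in the 4-bromophenyl member. C2 stands next to O1, and O1 gives up C8. The varied group lies beyond C2, on the aryl ring.

What should that do? The forecaster reasoned that the methoxy group would reinforce the conjugation of the closed ring. It expected that group to hold down the reactant somewhat more than the transition state. The forecaster reasoned that the bromine would do less for the closed ring. The forecaster expected the 4-bromophenyl member to have the lower barrier by a small margin.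

Barriers are counted from the reactant at its lowest located minimum; unless something else is named they are given in electronic energy, in the gas phase, at ωB97M-V/def2-TZVP//B3LYP-D3(BJ)/def2-SVP. On the direction of the effect, the blind forecast that the 4-bromophenyl member would have the lower barrier holds: the barrier in electronic energy above the reactant at its lowest located minimum at ωB97M-V/def2-TZVP//B3LYP-D3(BJ)/def2-SVP in the gas phase for the 4-bromophenyl member, 29.1 kcal/mol, is lower than that for the 4-methoxyphenyl member, 30.5 kcal/mol. The blind forecast of 1.2 kcal/mol for the gap by which the 4-bromophenyl member would lie below the other, both barriers taken in electronic energy above the reactant at its lowest located minimum at ωB97M-V/def2-TZVP//B3LYP-D3(BJ)/def2-SVP in the gas phase, came out 0.2 kcal/mol too small, which counts as a hit. Set side by side, the barrier in electronic energy above the reactant at its lowest located minimum at ωB97M-V/def2-TZVP//B3LYP-D3(BJ)/def2-SVP in the gas phase of the 4-methoxyphenyl member lies 1.4 kcal/mol above that of the 4-bromophenyl member.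

Now I go to each transition state. By bond order is meant the Wiberg bond order in the IAO basis, at B3LYP-D3(BJ)/def2-SVP. The transition state is late in both members. The two bonds to ask about are O1-C8, at the oxygen next to C2, and then C8-C10. The two members are about the same in the O1-C8 distance, the C8-C10 distance, the share of its change in bond order that O1-C8 has made and the share of its change in bond order that C8-C10 has made, all at the transition state.

Next I ask where the step ends. For the separated products, the reaction energy in electronic energy between the separate, relaxed molecules of the two sides at ωB97M-V/def2-TZVP//B3LYP-D3(BJ)/def2-SVP in the gas phase for the 4-methoxyphenyl member, 18.6 kcal/mol, is higher than that for the 4-bromophenyl member, 17.0 kcal/mol. I end on a second pair of barriers: the barrier in electronic energy above the reactant at its lowest located minimum at B3LYP-D3(BJ)/def2-SVP in the gas phase for the 4-methoxyphenyl member, 34.2 kcal/mol, is higher than that for the 4-bromophenyl member, 32.6 kcal/mol.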